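The structures as drawn, `COc1ccc(/C=C/C(=O)c2cccc(-n3cc([C:2](C)=[CH2:7])nn3)c2)cc1O.C1CC[CH:5]CC1>>COc1ccc(/C=C/C(=O)c2cccc(-n3cc([C:2](C)[CH2:7][CH:5]4CCCCC4)nn3)c2)cc1O`, place a methyl group and a triazole ring on C2. The triazole ring is bonded through nitrogen to a benzene ring bearing the enone chain, and that chain ends in a second benzene ring with hydroxy and methoxy groups. C7 is a terminal methylene carrying two hydrogens, and C2 is its one carbon neighbour. C5 is a ring carbon of the cyclohexyl radical, with one hydrogen and two ring methylene groups beside it.

The drawing shows an attack of a carbon radical at the unsubstituted end of a vinyl arene. Two changes can be read from the drawing: C7-C5 forms, and C7-C2 turns into a single bond. The unpaired electron is drawn on C5 in the cyclohexyl radical and on C2 in the product.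

What remains open cannot be read from the drawing. How close do C5 and C7 come at the saddle point, and how far has the double bond stretched there? The substrate carries a C7-C2 separation of 1.33 Å at the start of the path. The calculation places C7-C5 at 2.36 Å at the saddle, beside C7-C2 of length 1.35 Å in the transition state. The right-hand structure draws both as single bonds, with a C7-C5 length of 1.54 Å at the path's product end and C7-C2 at 1.49 Å in the path's last minimum.

How high is the climb, and where does the step finish? For the energies, the zero is the separate molecules, with gas-phase free energy (298 K, 1 atm, Grimme's treatment of low modes). Energies and structures were obtained with OrbMol v2 (a neural network potential). The addition faces a barrier that comes to 16.5 kcal/mol. The balance of the step is a reaction energy of -18.1 kcal/mol between the separate, relaxed molecules of both sides. The path began from a single starting conformer. The potential mimics ωB97M-V in def2-TZVPD. A shift fitted to DFT on like steps raised the energy of the separated reactants by four tenths of a kcal/mol.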